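`C[N:3]1[C:2](=[O:4])[C:1](=O)[C:6](Cl)=[C:9]1Br`

I start with the ring as drawn. It has five members. N3 carries a methyl group and sits between C2 and C9. C2 is a carbonyl carbon, double-bonded to O4, and its neighbour C1 is a second carbonyl carbon. C6 next to C1 carries chlorine. C9 carries bromine, and C6-C9 is the double bond of the ring.

Here is the step: `C[N:3]1[C:2](=[O:4])[C:1](=O)[C:6](Cl)=[C:9]1Br>>C/[N:3]=[C:9](\Br)[C:6](Cl)=[C:1]=O.[C-:2]#[O+:4]`.

The step drawn here, read from left to right, is a loss of carbon monoxide from a pyrrole-2,3-dione to an imidoylketene.

I read the changes off the drawing. C2 leaves with O4, so N3-C2 breaks and C2-C1 breaks. That opens the ring. N3-C9 rises to a double bond. C1-C6 rises to a double bond, and C1 keeps its oxygen. C6-C9 drops to a single bond. C2-O4 is drawn as a triple bond in the small product. Both halogens stay where they were.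

Now my questions. How high is the saddle point of this step? From which minimum do I count it? What happens to the number when the level changes on the same geometries? Where does the step end in energy?

The setting, unless another is named: electronic energy, ωB97M-V/def2-TZVP//B3LYP-D3(BJ)/def2-SVP, the gas phase, with a barrier measured from the reactant at its lowest located minimum.

For the height, the calculation finds a barrier of 42.5 kcal/mol in electronic energy above the reactant at its lowest located minimum at ωB97M-V/def2-TZVP//B3LYP-D3(BJ)/def2-SVP in the gas phase.

Next comes the starting point. The left side of the drawing holds one molecule. Is there a second place to count from? There is, and from there the step shows a barrier of 42.5 kcal/mol in electronic energy above the minimum at the reactant end of the path at ωB97M-V/def2-TZVP//B3LYP-D3(BJ)/def2-SVP in the gas phase.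

I move on to the level and keep the geometries. On the geometries optimised at B3LYP-D3(BJ)/def2-SVP, the saddle point's and those of the minima on both sides, the barrier in electronic energy above the reactant at its lowest located minimum in the gas phase comes to 43.3 kcal/mol at B3LYP-D3(BJ)/def2-SVP, 44.0 kcal/mol at M06-2X/6-31G(d), 42.5 kcal/mol at M06-2X/def2-TZVP, 47.8 kcal/mol at PBE0-D3(BJ)/def2-TZVP and 42.5 kcal/mol at ωB97M-V/def2-TZVP.

I take the shifts against the geometry's own level one at a time. To begin, from B3LYP-D3(BJ)/def2-SVP to M06-2X/6-31G(d)//B3LYP-D3(BJ)/def2-SVP the barrier, counted from the reactant at its lowest located minimum, moves by 0.7 kcal/mol: the two values count as about the same; both barriers are in electronic energy in the gas phase. Then, from B3LYP-D3(BJ)/def2-SVP to M06-2X/def2-TZVP//B3LYP-D3(BJ)/def2-SVP the barrier, counted from the reactant at its lowest located minimum, moves by 0.8 kcal/mol: the two values count as about the same; both barriers are in electronic energy in the gas phase. Finally, from B3LYP-D3(BJ)/def2-SVP to PBE0-D3(BJ)/def2-TZVP//B3LYP-D3(BJ)/def2-SVP the barrier, counted from the reactant at its lowest located minimum, rises by 4.5 kcal/mol; both barriers are in electronic energy in the gas phase.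

That leaves the end of the path, with the open chain and carbon monoxide on the right.

I write down a reaction energy of 33.4 kcal/mol in electronic energy between the minima at the two ends of the path at B3LYP-D3(BJ)/def2-SVP in the gas phase.

I close on a reaction energy of 26.9 kcal/mol in electronic energy between the minima at the two ends of the path at ωB97M-V/def2-TZVP//B3LYP-D3(BJ)/def2-SVP in the gas phase.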